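Notes to self on the hydrogen shift in `CO[NH:9][N:7]=[C:4]=O`, which gives `CO/N=N/C=O`.

On seeing the structures, the forecaster thought of a hydrogen migration across one intervening atom. H9 sits on N9 and ends on C4, and only N7 lies between these two. So N9-H9 breaks and C4-H9 forms, and the reacting atoms N9, N7, C4 and H9 close a ring of four atoms at the saddle point. The forecaster reasoned that such a tight ring would leave the moving hydrogen with poor overlap to both ends at once. It reasoned that this would make the step costly whatever the balance between the two minima. The methoxy group on N9 was expected to push both ways, and the forecaster judged that the two pushes would about cancel. The forecaster argued that the oxygen on C4 would help the carbon take up the hydrogen, but that the bending needed at C4 would add to the cost. The product was expected to lie close in energy to the reactant, so the forecaster concluded that the ring itself would set the height of the barrier. For the geometry, the forecaster pictured the hydrogen roughly midway between N9 and C4. It reasoned that the distance to carbon should be the longer of the two because carbon has the larger radius. With the hydrogen shared about evenly and the heavy atoms partway through their change, the forecaster expected a central transition state.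

Now the calculation, starting with geometry. The reactant minimum has N9-H9 measuring 1.03 Å at the reactant end of the path, and in the product the new bond appears as C4-H9 measuring 1.12 Å at the product end of the path. Between them, the optimised saddle point has C4-H9 measuring 1.44 Å at the transition state. For this forming bond, the forecast of 1.42 Å for C4-H9 is 0.02 Å shorter than the calculated value and counts as a hit. The other contact of the hydrogen comes out as N9-H9 measuring 1.41 Å. The forecast of 1.32 Å for N9-H9 is 0.09 Å shorter than the calculated value and counts as a hit.

Next question: how high is the saddle point? A convention to fix before any energy: what follows is electronic energy at ωB97M-V/def2-TZVP on geometries from B3LYP-D3(BJ)/def2-SVP in the gas phase wherever nothing else is named, with each barrier counted from the minimum at the reactant end of the path. The climb is a barrier of 67.4 kcal/mol in electronic energy above the minimum at the reactant end of the path at ωB97M-V/def2-TZVP//B3LYP-D3(BJ)/def2-SVP in the gas phase. On the height, the blind forecast of 40.0 kcal/mol for the barrier in electronic energy above the minimum at the reactant end of the path at ωB97M-V/def2-TZVP//B3LYP-D3(BJ)/def2-SVP in the gas phase lies 27.4 kcal/mol under the calculated value. The two minima are separated by a -6.9 kcal/mol reaction energy in electronic energy between the minima at the two ends of the path at ωB97M-V/def2-TZVP//B3LYP-D3(BJ)/def2-SVP in the gas phase. At this level the product lies lower, relative to the reactant, than the forecaster expected.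

Then the electronic side of the saddle point. Definitions: by bond order is meant the Wiberg bond order in the IAO basis, by charge the IAO charge, at B3LYP-D3(BJ)/def2-SVP. The two bonds to hydrogen show a bond order of 0.38 for C4-H9 at the transition state and a bond order of 0.44 for N9-H9. The heavy-atom frame carries a bond order of 1.14 for N9-N7 and a bond order of 1.45 for C4-N7. The migrating atom starts as H9 with a charge of 0.26 e at the reactant end of the path and is found as H9 with a charge of 0.08 e at the transition state. Its destination starts as C4 with a charge of 0.51 e at the reactant end of the path and is found as C4 with a charge of 0.38 e at the transition state.

How far along is everything? In terms of progress, C4-H9 stands at 42% of its change in bond order, and N9-H9 stands at 51% of its change in bond order. On average the two forming and breaking bonds stand at 47% of their change in bond order. The analysis also gives a synchronicity of 0.91 at the transition state, and the path has a single stage. As to where the saddle point sits on the path, the blind forecast that the transition state would be central holds: this is a central transition state.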